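Take a look at this step with me: `FC(F)(F)[C:8]1=[CH:5][C@H:2]2O[C@@H:6]1[CH:9]=[CH:7]2>>FC(F)(F)[C:8]#[CH:5].o1[cH:2][cH:7][cH:9][cH:6]1`. The forecaster pictured this cage as furan and an alkyne held together, ready to split back into those two components.

Now read the drawing yourself. The oxygen bridges C2 and C6, and a six-membered carbon ring holds the double bonds C8-C5 and C7-C9. The trifluoromethyl group stands on C8. What has to go? C2-C5 and C6-C8 break, and the oxygen stays bonded to C2 and C6. As drawn, from left to right, this step is a retro-Diels-Alder loss of an alkyne from a 7-oxanorbornadiene to a furan.

What would somebody with only these structures conclude? The forecaster reasoned that the step should give up a great deal of energy, since the bicycle would pay for its bridging oxygen and pinned double bonds while furan would gain stabilisation. The forecaster concluded that so strongly exergonic a step should reach an early transition state, with the two breaking bonds stretched but still nearer the reactant.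

Where should the trifluoromethyl group matter? The forecaster argued that it should draw electron density from the alkyne fragment, and it reasoned that C6-C8 should therefore loosen more readily than C2-C5. That would make C6-C8 the longer of the two at the transition state.

How high should the barrier be? The forecaster expected the cage to come apart on gentle heating, and it reasoned that the forming furan ring and the electron-poor alkyne should keep the barrier from climbing further.

Now to the calculation, beginning with the two breaking bonds. The path starts with C2-C5 at 1.55 Å at the reactant end of the path and C6-C8 at 1.55 Å. The saddle point has C2-C5 at 2.18 Å at the transition state. The forecast of 2.18 Å for C2-C5 came out exactly right, which counts as a hit. And the other breaking bond? There you find C6-C8 at 2.14 Å. The forecast of 2.28 Å for C6-C8 came out 0.14 Å too long, which counts as a hit. C2-C5 at the transition state, 2.18 Å, is longer than C6-C8, 2.14 Å.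

Lengths are one measure and bond orders another. Bond orders are Wiberg bond orders in the IAO basis and charges are IAO charges, at B3LYP-D3(BJ)/def2-SVP. Ask now how far the two breaking bonds have come. The saddle point carries a bond order of 0.39 for C2-C5 at the transition state and a bond order of 0.38 for C6-C8. C2-C5 has made 60% of its change in bond order, and C6-C8 has made 61% of its change in bond order. On average the two breaking bonds stand at 61% of their change in bond order. The blind forecast that the transition state would be early does not hold: this is a late transition state.

Which other bonds have moved by then? Around the furan ring the calculation has a bond order of 1.31 for C2-C7 at the transition state, a bond order of 1.30 for C9-C6 and a bond order of 1.55 for C7-C9. The departing alkyne shows a bond order of 2.41 for C8-C5.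

How many stages are there? The path has a single stage, and along the path C2-C5 and C6-C8 change together. C6-C8 and C2-C5 are about equally far along at the transition state, with a synchronicity of 1.00 at the transition state.

That leaves the energies. What follows is free energy (low modes after Grimme, 1 atm) at ωB97M-V/def2-TZVP on geometries from B3LYP-D3(BJ)/def2-SVP in the gas phase wherever nothing else is named, with each barrier counted from the reactant at its lowest located minimum. For the whole step the calculation has a reaction energy in free energy (low modes after Grimme, 1 atm) between the separate, relaxed molecules of the two sides at ωB97M-V/def2-TZVP//B3LYP-D3(BJ)/def2-SVP in the gas phase that comes to 5.3 kcal/mol. At this level the step is endergonic, so the forecast that it would be strongly exergonic does not hold. And how high is the saddle point? Here you meet a barrier in free energy (low modes after Grimme, 1 atm) above the reactant at its lowest located minimum at ωB97M-V/def2-TZVP//B3LYP-D3(BJ)/def2-SVP in the gas phase that comes to 37.8 kcal/mol. The blind forecast of 28.0 kcal/mol for the barrier in free energy (low modes after Grimme, 1 atm) above the reactant at its lowest located minimum at ωB97M-V/def2-TZVP//B3LYP-D3(BJ)/def2-SVP in the gas phase came out 9.8 kcal/mol too low.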